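`C[C:1](c1ccccc1)=[N+:7]=[N-:2].C1[CH:6]=[CH:4]1`

Two bonds have to be made: C1-C6 forms and N2-C4 forms. They join `C[C:1](=[N+:7]=[N-:2])c1ccccc1` and `[CH:4]1=[CH:6]C1` to give `C[C@@:1]1(c2ccccc2)[N:7]=[N:2][C@@H:4]2C[C@@H:6]21`. As drawn, C1 carries a methyl and a phenyl group and is tied through N7 to the terminal N2. C6 and C4 are the two doubly bonded carbons of a three-membered ring. In the drawn product C1-N7 drops to a single bond, and C6-C4 drops to a single bond. At the saddle point the reacting atoms form a ring of five atoms.

How high is the barrier of this step? That question needs a convention at once: the level is ωB97M-V/def2-TZVP//B3LYP-D3(BJ)/def2-SVP in the gas phase and the energies are given in electronic energy, unless something else is named; a barrier is counted from the separated molecules. Under that convention the calculation finds an 8.5 kcal/mol barrier in electronic energy above the separated molecules at ωB97M-V/def2-TZVP//B3LYP-D3(BJ)/def2-SVP in the gas phase.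

What does the vibrational ground state do to this number? With that term included, the saddle point stands for a 9.6 kcal/mol barrier in electronic energy with zero-point energy above the separated molecules at ωB97M-V/def2-TZVP//B3LYP-D3(BJ)/def2-SVP in the gas phase.

What comes next on the ladder of energy kinds? The enthalpy of activation is the difference in heat content between the saddle point and the chosen starting point, thermal terms included. For this pair the result is an 8.9 kcal/mol barrier in enthalpy above the separated molecules at ωB97M-V/def2-TZVP//B3LYP-D3(BJ)/def2-SVP in the gas phase.

How does the step look once two molecules have to become one species in free energy? The computed value is a 21.7 kcal/mol barrier in free energy (harmonic, 1 atm) above the separated molecules at ωB97M-V/def2-TZVP//B3LYP-D3(BJ)/def2-SVP in the gas phase.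

Does the treatment of the softest vibrations matter? With them handled differently, the same saddle point carries a 22.1 kcal/mol barrier in free energy (low modes after Grimme, 1 atm) above the separated molecules at ωB97M-V/def2-TZVP//B3LYP-D3(BJ)/def2-SVP in the gas phase.

And which standard state is meant? Changing the harmonic value to the other standard state leaves a 19.8 kcal/mol barrier in free energy (harmonic, 1 M) above the separated molecules at ωB97M-V/def2-TZVP//B3LYP-D3(BJ)/def2-SVP in the gas phase.

All of these numbers share one starting point. From where else can the count begin? The two molecules form a complex ahead of the saddle point, and that complex is a zero of its own. Counted from there, the optimised structures yield a 12.1 kcal/mol barrier in electronic energy above the complex of the two partners at ωB97M-V/def2-TZVP//B3LYP-D3(BJ)/def2-SVP in the gas phase. In free energy the same change of zero leads to a 16.0 kcal/mol barrier in free energy (harmonic, 1 M) above the complex of the two partners at ωB97M-V/def2-TZVP//B3LYP-D3(BJ)/def2-SVP in the gas phase.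

How far apart do the two zeros lie at the level of the geometries themselves? There, counted from the complex of the two partners the barrier in electronic energy at B3LYP-D3(BJ)/def2-SVP in the gas phase is 4.8 kcal/mol higher than counted from the separated molecules. Keep basis-set superposition in mind: with a double-zeta basis, partners that sit close use each other's basis functions, so the complex and the saddle point both come out a few kcal/mol too low relative to the separated molecules.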